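The reaction as drawn is `C/[N+:4]([O-:5])=[CH:9]/c1cccc(Cl)c1.C[C:3]#[C:1]C=O>>C[N:4]1[O:5][C:1](C=O)=[C:3](C)[C@@H:9]1c1cccc(Cl)c1`. On the left, C9 carries a meta-chlorophenyl group and a hydrogen and is double-bonded to N4; N4 also bears a methyl group and O5, with a positive formal charge on N4 and a negative one on O5. In the second molecule a triple bond joins C3, which bears a methyl group, to C1, which bears the aldehyde group. On the right, C9-C3 and O5-C1 are new bonds, C9-N4 drops to a single bond, and the five atoms N4, O5, C1, C3 and C9 make up a ring with a double bond between C1 and C3.

As drawn, from left to right, this step is a 1,3-dipolar cycloaddition of a nitrone to an alkyne.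

The forecaster judged the barrier from the groups on these atoms. It reasoned that the conjugating aryl group on C9 would slightly stabilise the reactant and raise the barrier a little. It expected the methyl group on C3 to mildly reduce the electrophilicity of the alkyne. The forecaster thought that the aldehyde group would activate the alkyne moderately. The forecaster reasoned that replacing pi bonds with sigma bonds would make the step run downhill. It expected the conjugation of the ring double bond with the aldehyde group to add to the energy released.

One saddle point can carry several barrier values, all of them correct, so a quoted barrier needs its kind of energy, its zero, its level and its medium. Here, unless something else is named, barriers are counted from the separated molecules and given in electronic energy, in the gas phase, at ωB97M-V/def2-TZVP//B3LYP-D3(BJ)/def2-SVP. The saddle point carries a 14.1 kcal/mol barrier in electronic energy above the separated molecules at ωB97M-V/def2-TZVP//B3LYP-D3(BJ)/def2-SVP in the gas phase. The blind forecast of 14.0 kcal/mol for the barrier in electronic energy above the separated molecules at ωB97M-V/def2-TZVP//B3LYP-D3(BJ)/def2-SVP in the gas phase turned out 0.1 kcal/mol too low, which counts as a hit.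

The geometries can stay fixed while the method of the energy changes. Level after level on the same structures (the saddle point and the minima on both sides, from B3LYP-D3(BJ)/def2-SVP), the barrier in electronic energy above the separated molecules in the gas phase reads 9.7 kcal/mol at B3LYP-D3(BJ)/def2-SVP, 8.6 kcal/mol at B3LYP-D3(BJ)/6-31G(d), 11.6 kcal/mol at ωB97X-D/def2-SVP, 16.4 kcal/mol at ωB97X-D/def2-TZVP and 14.1 kcal/mol at ωB97M-V/def2-TZVP. Set against the geometry's own level, from B3LYP-D3(BJ)/def2-SVP to B3LYP-D3(BJ)/6-31G(d)//B3LYP-D3(BJ)/def2-SVP the barrier, counted from the separated molecules, falls by 1.1 kcal/mol; both barriers are in electronic energy in the gas phase. From B3LYP-D3(BJ)/def2-SVP to ωB97X-D/def2-SVP//B3LYP-D3(BJ)/def2-SVP the barrier, counted from the separated molecules, rises by 1.9 kcal/mol; both barriers are in electronic energy in the gas phase. From B3LYP-D3(BJ)/def2-SVP to ωB97X-D/def2-TZVP//B3LYP-D3(BJ)/def2-SVP the barrier, counted from the separated molecules, rises by 6.7 kcal/mol; both barriers are in electronic energy in the gas phase.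

The last thing varied is the medium, with two solvents and two continuum models for each. Going from the gas phase to a conductor-like polarizable continuum model of toluene at B3LYP-D3(BJ)/def2-SVP, in electronic energy, raises the barrier, counted from the separated molecules, by 1.6 kcal/mol. Going from the gas phase to the SMD (solvation model based on density) continuum model of toluene at B3LYP-D3(BJ)/def2-SVP, in electronic energy, raises the barrier, counted from the separated molecules, by 2.6 kcal/mol. In the second solvent, going from the gas phase to a conductor-like polarizable continuum model of acetonitrile at B3LYP-D3(BJ)/def2-SVP, in electronic energy, raises the barrier, counted from the separated molecules, by 2.9 kcal/mol. Going from the gas phase to the SMD (solvation model based on density) continuum model of acetonitrile at B3LYP-D3(BJ)/def2-SVP, in electronic energy, raises the barrier, counted from the separated molecules, by 3.2 kcal/mol.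

What remains is where the step leads. The path ends with a reaction energy that comes to -33.3 kcal/mol in electronic energy between the minima at the two ends of the path at B3LYP-D3(BJ)/def2-SVP in the gas phase. The same path has a reaction energy that comes to -38.4 kcal/mol in electronic energy between the minima at the two ends of the path at ωB97M-V/def2-TZVP//B3LYP-D3(BJ)/def2-SVP in the gas phase. The step shows a reaction energy that comes to -47.5 kcal/mol in electronic energy between the separate, relaxed molecules of the two sides at ωB97M-V/def2-TZVP//B3LYP-D3(BJ)/def2-SVP in the gas phase. The blind forecast of -40.0 kcal/mol for the reaction energy in electronic energy between the separate, relaxed molecules of the two sides at ωB97M-V/def2-TZVP//B3LYP-D3(BJ)/def2-SVP in the gas phase turned out 7.5 kcal/mol too high.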